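I begin with the step as drawn: `N([c:9]1cc(c[cH:3][cH:5]1)F)C(=S)Cn1cc(-c2ccnc(c2)-c2ccccc2)c(n1)-c1cccc(n1)C.[CH3:1]>>c1ccc(-c2nccc(c2)-c2cn(nc2-c2cccc(n2)C)CC(N[C:9]2[C@H:5]([CH:3]=CC(F)=C2)[CH3:1])=S)cc1`. On first sight of these structures the forecaster reasoned that the methyl radical would attack a ring carbon and that the ring would give up its aromatic stabilisation for a new sigma bond.

I pause and read the labels. C1 is the methyl carbon. C5 is a ring carbon bearing one hydrogen. It is bonded to C3 and to C9, and C9 carries the nitrogen. In the product C5 holds its hydrogen and the new methyl group. One bond forms, and that bond is C5-C1. What happens here is an addition of a small carbon radical to a ring carbon of a six-membered aromatic ring.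

Back to the forecast. The forecaster reasoned that the stabilisation of the ring would begin to go before the new bond paid back much energy. It expected a barrier for that reason. It also expected an early transition state with a long C5-C1 distance and C5 only slightly pyramidalised. The forecaster judged C5 a favourable site, since the nitrogen lone pair should help stabilise spin at C9. It thought the thioamide group would compete for that lone pair. The forecaster reasoned that the small methyl radical would approach almost perpendicular to the ring and that the ortho group should cost little. It expected the large remainder of the molecule to add some dispersion attraction. The forecaster concluded that the nitrogen substituent and the dispersion would lower the barrier below that of a simple arene. For the forming bond it expected the usual distance of an early transition state.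

Now I turn to the calculation. Both geometries and energies were produced by a neural network potential named OrbMol v2. Gas-phase electronic energy is meant, measured from the separate molecules.

I take the height of the step. The computation shows a 5.4 kcal/mol barrier. The blind forecast of 7.5 kcal/mol for the barrier lies 2.1 kcal/mol over the calculated value. The path began from a single starting conformer.

Next, the energy of the whole step. I note a -18.5 kcal/mol reaction energy, between the separated, relaxed molecules of both sides.

Now the ring. I commit to the two ring bonds at the attacked carbon, one at a time. The bond to the nitrogen-bearing carbon shows a C9-C5 length of 1.40 Å at the path's start, a C9-C5 distance of 1.42 Å in the transition state and a C9-C5 distance of 1.51 Å at the end of the path. The other ring bond at the attacked carbon shows C5-C3 at 1.38 Å at the path's start, a C5-C3 distance of 1.41 Å in the transition state and a C5-C3 distance of 1.50 Å at the product end of the path.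

The new bond remains. It shows C5-C1 of length 1.55 Å at the path's end and a C5-C1 distance of 2.18 Å in the transition state. The guess of 2.27 Å for C5-C1 is 0.09 Å longer than the calculated value. The potential approximates ωB97M-V with def2-TZVPD. The energy of the separated reactants was raised by four tenths of a kcal/mol, to agree with DFT on like steps.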